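Start with what sits on the ring, and take the structure as drawn: `CC(=O)N(C)[C:7]1=[CH:4][C@H:9](C)[O:2][C:1](=O)[CH2:6]1`. It is a six-membered ring with one oxygen in it. C7 carries the nitrogen of an acetamido group, and that nitrogen also bears a methyl group. C7 is double-bonded to C4, a ring carbon with a single hydrogen. C4 is bonded to C9, which holds a methyl group, a hydrogen and the ring oxygen O2. O2 is joined to C1, the carbonyl carbon of the ester group. C1 is joined to the methylene carbon C6, and C6 is bonded in turn to C7. The second drawing, `CC(=O)N(C)[C:7]1=[CH:4][C@@H:9](C)[O:2][C:1](=O)[CH2:6]1`, has the same atoms and the same connections, with C9 written in the opposite sense. The two drawings are mirror images, and either enantiomer can take either of the paths described below.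

What has to happen? Two bonds break, C6-C1 and C9-O2, and carbon dioxide leaves, built from C1, O2 and the carbonyl oxygen. O2-C1 rises to a double bond. C6-C7 rises to a double bond, C4-C9 rises to a double bond, and C7-C4 drops to a single bond. What remains is a diene with the acetamido group on C7.

Where, then, is the fork? Both paths change the same bonds, and they part only in the geometry about C4-C9. One gives the Z-alkene `C=C(/C=C\C)N(C)C(C)=O`, the other the E-alkene `C=C(/C=C/C)N(C)C(C)=O`.

What would you guess from the drawing alone? The forecaster pictured the methyl group on C9 in two places in a cyclic transition state. It would point outward on one path and inward over the ring on the other. The forecaster reasoned that the outward placement would give the E-alkene and the inward placement the Z-alkene. It argued, mistakenly, that the methyl group on the Z-alkene path would have to pass close to the acetamido group on C7; that group points away from the ring, and an inward methyl group crowds C6 instead. On the forecaster's premise, the E-alkene path should avoid the supposed penalty. The forecaster expected that the E-alkene path would have the lower barrier. It also guessed a size for the gap between the two.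

Unless something else is named, an energy here is an electronic energy at ωB97M-V/def2-TZVP on geometries from B3LYP-D3(BJ)/def2-SVP in the gas phase, and a barrier is counted from the reactant at its lowest located minimum. The blind forecast that the E-alkene path would have the lower barrier holds: the barrier in electronic energy above the reactant at its lowest located minimum at ωB97M-V/def2-TZVP//B3LYP-D3(BJ)/def2-SVP in the gas phase on the E-alkene path, 34.4 kcal/mol, is lower than that on the Z-alkene path, 42.9 kcal/mol. As to the size of the gap, the blind forecast of 2.5 kcal/mol for the gap by which the E-alkene path would lie below the other, both barriers taken in electronic energy above the reactant at its lowest located minimum at ωB97M-V/def2-TZVP//B3LYP-D3(BJ)/def2-SVP in the gas phase, came out 6.0 kcal/mol too small.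

In the calculation, the E-alkene path is favoured over the Z-alkene path, of the paths computed, and the barrier in electronic energy above the reactant at its lowest located minimum at ωB97M-V/def2-TZVP//B3LYP-D3(BJ)/def2-SVP in the gas phase of the E-alkene path lies 8.5 kcal/mol below that of the Z-alkene path.

What do the two transition states look like? By bond order is meant the Wiberg bond order in the IAO basis, by charge the IAO charge, at B3LYP-D3(BJ)/def2-SVP. How far has each breaking bond come? At the Z-alkene transition state, C9-O2 is further along than C6-C1, and at the E-alkene transition state, C9-O2 is further along than C6-C1. Where does each saddle point stand between the reactant and the products? The transition state is central in both paths. And the charges and the progress of the breaking bonds? The two paths are about the same in the mean share of their change in bond order that the two breaking bonds have made, the charge on C6, the charge on C9, the charge on O2, the charge on C1 and the synchronicity, all at the transition state.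

Now turn to the two sides as separate molecules, with carbon dioxide beside each diene: the reaction energy in electronic energy between the separate, relaxed molecules of the two sides at ωB97M-V/def2-TZVP//B3LYP-D3(BJ)/def2-SVP in the gas phase on the E-alkene path, 1.8 kcal/mol, is lower than that on the Z-alkene path, 4.9 kcal/mol. And what do the barriers look like at the level of the geometries? The barrier in electronic energy above the reactant at its lowest located minimum at B3LYP-D3(BJ)/def2-SVP in the gas phase on the E-alkene path, 28.7 kcal/mol, is lower than that on the Z-alkene path, 36.3 kcal/mol.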